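`C=[C:4]1C[N:9]1[C:2](C)(N)[CH2:7]N`

The forecaster thought at once of a shift of a carbon group across a nitrogen, and we put its reasoning on the board as it gave it. The forecaster pictured the four reacting atoms as a small cyclic array and expected that such an arrangement would be costly. It reasoned that the three-membered ring with its exocyclic double bond would give back energy on opening. The forecaster argued that the amino group on C2 would support positive character as that carbon lets its neighbour go. It thought that the amino group on the migrating carbon would help that carbon while it is only partly bonded. The forecaster concluded that the barrier would be paid for in part by these helpers and should stay within reach. It expected a product much more stable than the reactant, and it inferred that the breaking bonds would be only moderately stretched at the transition state. The forecaster guessed that the stretch of C7-C2 would be somewhat greater than the stretch of C4-N9. Its last word on the position of the transition state was that it should be central.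

Now let us read the structures ourselves. The reactant is `C=[C:4]1C[N:9]1[C:2](C)(N)[CH2:7]N`, the product `C=[C:4](C/[N:9]=[C:2](/C)N)[CH2:7]N`. In the reactant N9 sits in a three-membered ring with C4 and a methylene carbon, and N9 also carries C2. C2 holds a methyl group, an amino group and the aminomethyl carbon C7. Between reactant and product, C7-C2 breaks, C4-N9 breaks and C7-C4 forms. C2-N9 rises to a double bond. The atoms C7, C2, N9 and C4 make up a ring of four at the transition state.

What does that ring look like? The calculation gives 2.52 Å for C7-C2 and 1.46 Å for C4-N9 and 2.14 Å for C7-C4 at the transition state. For the bonding we need a convention: by bond order is meant the Wiberg bond order in the IAO basis, by charge the IAO charge, at B3LYP-D3(BJ)/def2-SVP on the data set's geometries. On that scale the calculation gives C7-C2 with a bond order of 0.21 at the transition state and C4-N9 with a bond order of 0.90. The new contact appears as C7-C4 with a bond order of 0.40, and beside it stands C2-N9 with a bond order of 1.16. On how far each has come: C7-C2 has made 78% of its change in bond order, and C4-N9 has made 18% of its change in bond order. For the forming bond, C7-C4 has made 40% of its change in bond order. Over the set, the three forming and breaking bonds have made 45% of their change in bond order on average. The charges the calculation gives are a charge of -0.34 e on C7 and a charge of 0.30 e on C2.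

Then we come to the heights, and we fix the convention: barriers are counted from the reactant as the data set optimised it on its own; unless something else is named they are given in electronic energy, in the gas phase, at B3LYP-D3/TZVP. The RGD1 data set reports no path followed from this saddle point at a DFT level; it assigned the saddle point to this reaction with a trained classifier; the energies, at B3LYP-D3/TZVP, are the set's own, and the bond orders and charges are ours, at B3LYP-D3(BJ)/def2-SVP on the set's geometries. The data set lists this step in the opposite direction: the side told here as the reactant is the one that it lists as the product, and the barrier told here is counted from the data set's own energies of the saddle point and of that side. The calculation gives a barrier of 74.4 kcal/mol in electronic energy at B3LYP-D3/TZVP in the gas phase (above the reactant as the data set optimised it on its own). Between the two sides it gives a reaction energy of -36.0 kcal/mol in electronic energy at B3LYP-D3/TZVP in the gas phase (between the molecules of the two sides, each as the data set optimised it on its own). For the way back it gives a reverse barrier of 110.3 kcal/mol in electronic energy at B3LYP-D3/TZVP in the gas phase (above the product as the data set optimised it on its own).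

Now we go down the board item by item. On the barrier: the blind forecast of 35.0 kcal/mol for the barrier in electronic energy at B3LYP-D3/TZVP in the gas phase (above the reactant as the data set optimised it on its own) lies 39.4 kcal/mol under the calculated value. On the bond from the migrating carbon to C2: the blind forecast of 2.10 Å for C7-C2 at the transition state is 0.42 Å shorter than the calculated value. On the ring bond: the forecast of 2.00 Å for C4-N9 is 0.54 Å longer than the calculated value. On the position: the blind forecast that the transition state would be central holds: this is a central transition state.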